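`COC(=O)C[C@:2]12O[C@H:8]([CH:1]=[CH:7]1)[C:5](C(F)(F)F)=[C:3]2C(F)(F)F>>COC(=O)C[c:2]1o[cH:8][c:5](C(F)(F)F)[c:3]1C(F)(F)F.[CH:7]#[CH:1]`

`FC(F)(F)[C:5]1=[C:3](C(F)(F)F)[C@@:2]2(C3OCCO3)O[C@@H:8]1[CH:1]=[CH:7]2>>FC(F)(F)[c:5]1[c:3](C(F)(F)F)[c:2](C2OCCO2)o[cH:8]1.[CH:7]#[CH:1]`

Each of the two reactions drawn here, read from left to right, is a retro-Diels-Alder loss of an alkyne from a 7-oxanorbornadiene to a furan.

What stays the same in both reactions is the cage. In the (methoxycarbonyl)methyl member and the 1,3-dioxolan-2-yl member alike, a six-membered carbon ring runs through C2, C3, C5, C8, C1 and C7, and one oxygen atom bridges C2 and C8. Those two carbons are the bridgeheads. Two more bridges run between them: C3-C5, a double bond with a trifluoromethyl group on each carbon, and C1-C7, a double bond with plain hydrogens on its carbons. C8 also carries a hydrogen.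

Two bonds break, C2-C7 and C8-C1, and the C1-C7 bridge comes out of the cage as one unit. No new bond joins atoms that were apart. C1-C7 becomes a triple bond. C3-C5 drops to a single bond, while C2-C3 and C5-C8 each rise to a double bond.

The one group that changes sits directly on C2, a bridgehead carbon with a breaking bond. In the (methoxycarbonyl)methyl member it is a methylene carrying a methyl ester. In the 1,3-dioxolan-2-yl member it is a five-membered ring with two oxygens, attached through the carbon between them.

The products are acetylene, the same in both, and a furan built from C2, C3, C5, C8 and the bridging oxygen, with the changed group on C2.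

The energies at both levels rest on the geometries optimised at B3LYP-D3(BJ)/def2-SVP; every barrier below is an electronic energy in the gas phase; two barriers that lie 1.0 kcal/mol or less apart count as too close to call; either member's barrier starts from the reactant at its lowest located minimum.

For the (methoxycarbonyl)methyl member the barrier at B3LYP-D3(BJ)/def2-SVP is 36.2 kcal/mol, for the 1,3-dioxolan-2-yl member it is 37.1 kcal/mol; at 0.9 kcal/mol apart the two are too close to call.

At B3LYP-D3(BJ)/def2-TZVP the calculation gives 34.3 kcal/mol for the (methoxycarbonyl)methyl member and 35.4 kcal/mol for the 1,3-dioxolan-2-yl member; the (methoxycarbonyl)methyl member's is the lower by 1.1 kcal/mol.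

Between B3LYP-D3(BJ)/def2-SVP and B3LYP-D3(BJ)/def2-TZVP the two barriers move by -1.9 kcal/mol (the (methoxycarbonyl)methyl member) and -1.7 kcal/mol (the 1,3-dioxolan-2-yl member); taken as the 1,3-dioxolan-2-yl member's barrier less the (methoxycarbonyl)methyl member's, the gap is +0.9 kcal/mol at B3LYP-D3(BJ)/def2-SVP and +1.1 kcal/mol at B3LYP-D3(BJ)/def2-TZVP, a move of 0.2 kcal/mol.

Across 202 counted pairs of 157 reactions in this class, the median size of a barrier's move is 1.6 kcal/mol, that of a gap's move 0.2 kcal/mol; 0.4 kcal/mol or less is the move of eight gaps in ten; the order that is called at B3LYP-D3(BJ)/def2-SVP, in 95 pairs, stands at B3LYP-D3(BJ)/def2-TZVP in 87, is turned round in none and is too close to call in 8; this pair is among those counted.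

With a further pair of the class in view, the gap at B3LYP-D3(BJ)/def2-TZVP is usually found within 0.4 kcal/mol of the gap at B3LYP-D3(BJ)/def2-SVP; the barriers themselves move at least twice as far: 1.6 kcal/mol in the median against 0.2 kcal/mol; these numbers are on the change of level alone, not on how true either level is.

For this pair the gap's move is 0.2 kcal/mol: within the 0.4 kcal/mol that covers eight cases of ten; and an order that cannot be called at B3LYP-D3(BJ)/def2-SVP is called at B3LYP-D3(BJ)/def2-TZVP: the lower barrier is the (methoxycarbonyl)methyl member's.

How often such an estimate holds was counted on some computed cases of the class; for further cases it may hold less often.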